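In the reactant `C[N+:4](C)(C)[N-:5][C:2](=[O:6])[CH2:9]CC#N`, N4 bears three methyl groups and a formal positive charge. It is bonded to N5, which bears a formal negative charge. N5 is bonded to the acyl carbon C2, which carries the oxygen O6 and the methylene carbon C9, and from C9 the chain runs on to a cyano group. The step as drawn is `C[N+:4](C)(C)[N-:5][C:2](=[O:6])[CH2:9]CC#N>>C[N:4](C)C.N#CC[CH2:9][N:5]=[C:2]=[O:6]`. As drawn, from left to right, this step is a Curtius-type rearrangement of an N-acyl aminimide, the carbon group passing from the acyl carbon to nitrogen as the tertiary amine leaves.

Reading the two sides against each other, C9-N5 forms, while C9-C2 and N5-N4 break. C2-N5 rises to a double bond. The tertiary amine `CN(C)C` leaves, and `N#CCCN=C=O` remains. How high does the path climb between these ends? And when a review quotes the barrier of this one saddle point, which kind of energy does it mean, and from which starting point is the count made?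

As a convention, unless the sentence names something else, read every energy as electronic energy at ωB97M-V/def2-TZVP on geometries from B3LYP-D3(BJ)/def2-SVP in the gas phase and every barrier as measured from the reactant at its lowest located minimum. On this footing the step faces a barrier of 41.3 kcal/mol in electronic energy above the reactant at its lowest located minimum at ωB97M-V/def2-TZVP//B3LYP-D3(BJ)/def2-SVP in the gas phase.

The next kind of energy brings a barrier of 37.1 kcal/mol in electronic energy with zero-point energy above the reactant at its lowest located minimum at ωB97M-V/def2-TZVP//B3LYP-D3(BJ)/def2-SVP in the gas phase. The enthalpy of activation is the enthalpy difference between the transition state and the reactant: the electronic energy difference plus the zero-point and thermal terms and the pressure-volume term. For this kind of energy the calculation has a barrier of 38.1 kcal/mol in enthalpy above the reactant at its lowest located minimum at ωB97M-V/def2-TZVP//B3LYP-D3(BJ)/def2-SVP in the gas phase. Free energy then brings a barrier of 34.9 kcal/mol in free energy (harmonic, 1 atm) above the reactant at its lowest located minimum at ωB97M-V/def2-TZVP//B3LYP-D3(BJ)/def2-SVP in the gas phase. Another treatment of the low modes gives a barrier of 35.6 kcal/mol in free energy (low modes after Grimme, 1 atm) above the reactant at its lowest located minimum at ωB97M-V/def2-TZVP//B3LYP-D3(BJ)/def2-SVP in the gas phase. For the other standard state, the step carries a barrier of 34.9 kcal/mol in free energy (harmonic, 1 M) above the reactant at its lowest located minimum at ωB97M-V/def2-TZVP//B3LYP-D3(BJ)/def2-SVP in the gas phase. That standard state with the other low-mode treatment brings a barrier of 35.6 kcal/mol in free energy (low modes after Grimme, 1 M) above the reactant at its lowest located minimum at ωB97M-V/def2-TZVP//B3LYP-D3(BJ)/def2-SVP in the gas phase.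

From where is the count made? This step has one reactant, and every count so far began at its lowest located minimum. The minimum at the reactant end of the path is a starting point of its own, and from it the calculation has a barrier of 41.3 kcal/mol in electronic energy above the minimum at the reactant end of the path at ωB97M-V/def2-TZVP//B3LYP-D3(BJ)/def2-SVP in the gas phase.

The step closes with a reaction energy of -18.7 kcal/mol in electronic energy between the minima at the two ends of the path at ωB97M-V/def2-TZVP//B3LYP-D3(BJ)/def2-SVP in the gas phase. The path also shows a reaction energy of -24.3 kcal/mol in electronic energy between the minima at the two ends of the path at B3LYP-D3(BJ)/def2-SVP in the gas phase.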